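Where do the frontier orbitals of the two molecules in `C[CH:4]=[N+:8]=[N-:3].C1C[CH:6]=[C:2](C2OCCO2)C1>>C[C@@H:4]1[N:8]=[N:3][C@:2]2(C3OCCO3)CCC[C@H:6]12` lie? Partner A is `C[CH:4]=[N+:8]=[N-:3]`, which bears N3, C4 and N8, and partner B is `[CH:6]1=[C:2](C2OCCO2)CCC1`, which bears C2 and C6. The calculation places the HOMO of partner A at -5.7 eV at B3LYP-D3(BJ)/def2-SVP and the LUMO of partner A at -1.2 eV at B3LYP-D3(BJ)/def2-SVP. Beside them stand the HOMO of partner B at -6.5 eV at B3LYP-D3(BJ)/def2-SVP and the LUMO of partner B at 0.4 eV at B3LYP-D3(BJ)/def2-SVP. Which pairing of filled and empty orbital has the narrower gap? The gap from the HOMO of partner A to the LUMO of partner B at B3LYP-D3(BJ)/def2-SVP, 6.1 eV, is larger than the gap from the HOMO of partner B to the LUMO of partner A at B3LYP-D3(BJ)/def2-SVP, 5.3 eV. Separate molecules cannot show what happens once the two meet, so that question stays open until the saddle point.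

As drawn, from left to right, this step is a 1,3-dipolar cycloaddition of a diazo compound to an alkene.

What does the drawing demand? In partner A, C4 carries a methyl group and a hydrogen and is bonded to N8, which is bonded to the terminal N3. In partner B, C2 and C6 are the ends of the double bond in a five-membered ring. C2 also carries a second five-membered ring with two oxygen atoms, and C6 carries a hydrogen. Two bonds form, C4-C6 and N3-C2, and a new ring closes through C4, N8, N3, C2 and C6. C4-N8 drops to a single bond, and C6-C2 drops to a single bond.

How long are the new contacts at the saddle point? The optimised structure has 2.28 Å for C4-C6 and 2.33 Å for N3-C2 at the transition state. In the product, the same pairs of atoms show a C4-C6 distance of 1.55 Å at the product end of the path and an N3-C2 distance of 1.50 Å.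

How far has each bond come? For that, a measure is needed: the bond orders are of Wiberg's kind, in the IAO basis and the charges are IAO charges, at B3LYP-D3(BJ)/def2-SVP. In these terms, the bond order of C4-C6 at the transition state, 0.33, is larger than that of N3-C2, 0.25. C4-C6 has made 33% of its change in bond order at the transition state, and N3-C2 has made 26% of its change in bond order. The old bonds of the two partners show C4-N8 with a bond order of 1.29, C6-C2 with a bond order of 1.54 and N8-N3 with a bond order of 2.27. Where does this place the saddle point between the two ends? The transition state is early. Does anything interrupt the path? Along the path the bonds change in one stage.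

Now the open question on the electrons: which way has charge actually moved at the saddle point? Partner A has given up 0.09 e of charge at the transition state, and partner B has taken up 0.09 e of charge at the transition state.

Energies need a stated basis. The setting, unless another is named: electronic energy, ωB97M-V/def2-TZVP//B3LYP-D3(BJ)/def2-SVP, the gas phase, with a barrier measured from the separated molecules. How high is the barrier, and how much of the answer rests on the chosen functional and basis set? Keeping the structures of the saddle point and of the minima on both sides as B3LYP-D3(BJ)/def2-SVP gave them, the barrier in electronic energy above the separated molecules in the gas phase is 8.4 kcal/mol at B3LYP-D3(BJ)/def2-SVP, 8.3 kcal/mol at PBE0-D3(BJ)/def2-SVP, 10.8 kcal/mol at PBE0-D3(BJ)/def2-TZVP, 14.8 kcal/mol at ωB97X-D/def2-TZVP and 12.3 kcal/mol at ωB97M-V/def2-TZVP.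

What does it cost to bend each partner into shape? The electronic distortion energy of partner B at B3LYP-D3(BJ)/def2-SVP in the gas phase, 8.6 kcal/mol, is smaller than that of partner A, 17.0 kcal/mol. What comes back once the bent partners interact? The 17.0 kcal/mol of electronic energy to distort partner A, the 8.6 kcal/mol of electronic energy to distort partner B and the electronic interaction energy of -17.2 kcal/mol between them add up to the barrier of 8.4 kcal/mol in electronic energy above the separated molecules at B3LYP-D3(BJ)/def2-SVP in the gas phase.

Where does the step end? The calculation closes it with a -45.5 kcal/mol reaction energy at ωB97M-V/def2-TZVP//B3LYP-D3(BJ)/def2-SVP in the gas phase, in electronic energy, between the separate, relaxed molecules of the two sides.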